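`C[Si:5](C)(C)[C:2](c1ccccn1)=[O:7]`

Reactant first, straight off the drawing: C2 is a carbonyl carbon, joined to O7 by a double bond, and its other two neighbours are Si5 of a trimethylsilyl group and a pyridine ring, attached through the ring carbon next to the ring nitrogen. O7 carries nothing else. Si5 has three methyl groups plus C2, which makes four bonds. The pyridine ring has six ring atoms, five carbons and one nitrogen. Neither side of the reaction shows a formal charge.

The reaction as drawn: `C[Si:5](C)(C)[C:2](c1ccccn1)=[O:7]>>C[Si:5](C)(C)[O:7][C:2]c1ccccn1`. As drawn, from left to right, this step is a 1,2-shift of silicon from carbon to oxygen in an acylsilane.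

Now the labels, one bond at a time. Si5-C2 breaks. Si5-O7 forms. C2-O7 drops to a single bond. All of this happens among the same three atoms, Si5, C2 and O7, and C2 stays bonded to O7 on both sides of the arrow. The silicon changes its neighbour within that unit, while its three methyl groups stay on it. The pyridine ring stays attached to C2 through the same ring carbon, and its nitrogen takes part in none of the listed bond changes. No atom enters or leaves, so reactant and product are isomers.

What is new in the product, `C[Si:5](C)(C)[O:7][C:2]c1ccccn1`, is a silicon-oxygen-carbon chain: O7 now bears Si5 and C2, each by a single bond. C2 now has just two neighbours, O7 and the pyridine ring, and carries no hydrogen. Si5 keeps four bonds, with O7 as its fourth partner.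

Counted from the reactant at its lowest located minimum: electronic energies, gas phase, geometries from B3LYP-D3(BJ)/def2-SVP throughout. Between B3LYP/def2-SVP and B3LYP-D3(BJ)/def2-SVP this step's barrier moves by +1.9 kcal/mol: from 40.5 kcal/mol to 42.4 kcal/mol. Eight of ten of the 43 steps of its class computed alike show a move between +0.5 kcal/mol and +2.1 kcal/mol, with a median of +1.4 kcal/mol: this step lies inside that span. Add the class's median to a barrier at B3LYP/def2-SVP: in eight of ten or more of these steps the sum lay within 0.9 kcal/mol of the barrier at B3LYP-D3(BJ)/def2-SVP; on a next step of the class allow for as much. For this step too the sum came within the allowance: 41.9 kcal/mol, 0.5 kcal/mol from its barrier at B3LYP-D3(BJ)/def2-SVP; taken as it is, the barrier at B3LYP/def2-SVP misses that at B3LYP-D3(BJ)/def2-SVP by 1.9 kcal/mol; this step is one of the 43 steps counted.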